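The forecaster could see the drawn structures and the bonds that change; it could see no number of the calculation. The drawing of the step, with labels on the reacting atoms, is this: `c1cc(oc1C)/[CH:4]=[CH:8]/[C:1](c1ccccc1-c1ccc(F)cc1)=[O:3].OCC[S-:6]>>c1ccc(c(/[C:1](=[CH:8]/[C@H:4]([S:6]CCO)c2oc(C)cc2)[O-:3])c1)-c1ccc(F)cc1`.

What differs between the two sides? The substrate bears a furan ring with a methyl group on C4, and C1 carries O3 and a benzene ring with a fluorophenyl group at its ortho position. The hydroxyethanethiolate carries the formal negative charge on S6. In the product C4-S6 is a new bond, and O3 carries the formal negative charge. C4-C8 turns into a single bond, C8-C1 rises to a double bond, and C1-O3 drops to a single bond. The drawing shows a conjugate addition of a thiolate to an unsaturated carbonyl compound.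

How high should the barrier be? The forecaster reasoned that a soft, highly polarisable anion should meet a small intrinsic barrier at an activated alkene. It expected ion-dipole attraction to hold the two partners in a well-stabilised minimum in the gas phase. It reasoned that the methylfuran ring would donate into the enone and that attack would cost conjugation between ring and alkene. Both effects were expected to raise the barrier somewhat.

How long should the forming bond be at the saddle point? The forecaster reasoned that long, soft sulfur-carbon contacts would leave C4-S6 substantially stretched there.

Now the calculation, and first the barrier. The origin of coordinates and energies is OrbMol v2, a neural network potential. The potential was trained to match ωB97M-V in def2-TZVPD. A small network taught on similar steps at the potential's target DFT level corrected geometries and energies alike. Barriers count from the complex of both partners, as gas-phase electronic energy. For this step the calculation shows a barrier of 5.4 kcal/mol. The blind forecast of 9.0 kcal/mol for the barrier turned out 3.6 kcal/mol too high. The barrier is counted from one conformer and arrangement of the partners, and a lower one is not ruled out.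

How do the two sides compare? The step as a whole comes with an energy of reaction of -6.9 kcal/mol, between the two end minima.

How far have the bonds changed at the transition state? The charges and the Wiberg bond orders are those of GFN2-xTB. At C4 the saddle point shows a bond order of 0.25 for C4-S6 at the transition state, beside a bond order of 1.53 for C4-C8. On the carbonyl side it shows a bond order of 1.20 for C8-C1, beside a bond order of 1.62 for C1-O3. Between the two partners, the substrate has taken up electron density at the saddle point, and the hydroxyethanethiolate has given up electron density at the saddle point.

What remains is the new bond itself, which shows C4-S6 of length 1.88 Å at the product end and C4-S6 at 2.67 Å at the saddle point. The forecast of 2.40 Å for C4-S6 was 0.27 Å too short. A hydrogen bond that is not drawn joins a hydroxyl hydrogen to O3 at the transition state and at the end. Not drawn is a hydrogen bond at the start, from a hydroxyl hydrogen of the hydroxyethanethiolate to S6.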